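`[N-:7]=[N+:6]=[O:8].CN(C)C(=O)[CH:9]=[CH2:3]>>CN(C)C(=O)[C@H:9]1[O:8][N:6]=[N:7][CH2:3]1`

`[N-:7]=[N+:6]=[O:8].C1CC1[CH:9]=[CH2:3]>>C1CC1[C@@H:9]1[O:8][N:6]=[N:7][CH2:3]1`

The two reactions shown share their class: either one, taken from left to right as drawn, is a 1,3-dipolar cycloaddition of nitrous oxide to an alkene.

Both the dimethylcarbamoyl member and the cyclopropyl member start from the same partner, nitrous oxide, `[N-:7]=[N+:6]=[O:8]`, a chain of N7, N6 and O8 with a formal negative charge on N7 and a formal positive charge on N6. Its partner on the left-hand side is an alkene, with C9 double-bonded to the methylene end C3: `CN(C)C(=O)[CH:9]=[CH2:3]` in the dimethylcarbamoyl member and `C1CC1[CH:9]=[CH2:3]` in the cyclopropyl member. The right-hand side of each reaction is one molecule holding a five-membered ring that runs C9, O8, N6, N7, C3 and back to C9. The new bonds are O8-C9 and N7-C3, and they close that ring. C9-C3 drops to a single bond, O8-N6 drops to a single bond, and both formal charges are gone. The one group that changes stands on C9: dimethylcarbamoyl, joined through its carbonyl carbon, in one member, and cyclopropyl, joined through a ring carbon, in the other. C9 is itself an atom whose bonds change. On the left-hand side the group is on an alkene carbon, and on the right-hand side it is on the ring carbon bonded to O8 and C3.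

Reactants and products keep their gas-phase structures, and the solvent model is applied to these in a single-point calculation; right-hand side less left-hand side, taken between the separate, relaxed molecules of the two sides: that is either member's reaction energy; the four reaction energies are electronic energies, computed at B3LYP-D3(BJ)/def2-SVP; lower means more negative or less positive, and a lower member is named only where the two differ by more than 1.0 kcal/mol. The dimethylcarbamoyl member has a reaction energy of -8.7 kcal/mol in the gas phase, the cyclopropyl member one of -8.5 kcal/mol: a difference of 0.2 kcal/mol, too close to call. Taken in a conductor-like polarizable continuum model of acetonitrile, the reaction energy is -9.0 kcal/mol in the dimethylcarbamoyl member's case and -10.5 kcal/mol in the cyclopropyl member's: a difference of 1.5 kcal/mol, and the cyclopropyl member lies lower. On paper, the cyclopropyl member's reaction forwards and the dimethylcarbamoyl member's backwards add up to an exchange, whose energy is the cyclopropyl member's reaction energy less the dimethylcarbamoyl member's. The step from the gas phase to the conductor-like model of acetonitrile changes the reaction energy of the dimethylcarbamoyl member by -0.3 kcal/mol and that of the cyclopropyl member by -2.0 kcal/mol: the difference goes from +0.2 kcal/mol to -1.5 kcal/mol, a change of 1.7 kcal/mol. In this class, where 104 pairs of 119 reactions are counted, one reaction energy shifts by 1.8 kcal/mol and a pair's difference by 0.6 kcal/mol (median sizes); in eight pairs out of ten the difference changes by 1.3 kcal/mol at most; a lower member can be named in the gas phase in 76 pairs: in the conductor-like model of acetonitrile the same member is lower in 65, the other in 1, and the call is too close in 10; this pair was itself counted. If the pair is a new one of this class, no correction is applied: the difference in the gas phase is taken over in the conductor-like model of acetonitrile, and eight times out of ten that misses by 1.3 kcal/mol or less; of the 76 ranked pairs the ranking survives in 65; single reaction energies are shifted at least twice as much, 1.8 kcal/mol against 0.6 kcal/mol in the median; the accuracy of the continuum model is not what these counts test. Carried over unchanged, this pair's difference would be off by 1.7 kcal/mol, outside the 1.3 kcal/mol allowed; the call is too close in the gas phase; in the conductor-like model of acetonitrile the lower reaction energy belongs to the cyclopropyl member.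

How often such an estimate holds was counted on some computed cases of the class; for further cases it may hold less often.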